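`C[CH2:3][OH:9].FC(F)[C:5](C1CC1)=[O:4]>>C[CH:3]=[O:9].FC(F)[C@H:5](C1CC1)[OH:4]`

`C[CH2:3][OH:9].C1CC1[C:5](C1CC1)=[O:4]>>C[CH:3]=[O:9].C1CC1[CH:5](C1CC1)[OH:4]`

Read from left to right, both reactions drawn here are of one class: each is an uncatalysed transfer of two hydrogens from an alcohol to a carbonyl group.

The single change between the two structures is one substituent on the carbonyl carbon C5: a difluoromethyl group in the difluoromethyl member, a cyclopropyl group in the cyclopropyl member. This group sits directly on C5, an atom that gains a bond in the reaction, and both of its fluorine atoms in the difluoromethyl member stand on the carbon attached to C5. The other substituent on C5 is a cyclopropyl group in both members, and the ketone of the cyclopropyl member therefore bears two identical groups. The alcohol in both reactions is ethanol: its carbon C3 bears H3 and the oxygen O9, and O9 bears H9. The carbonyl oxygen of the ketone is O4. Two bonds form, H3-C5 and H9-O4, and two bonds break, H3-C3 and O9-H9. C3-O9 rises to a double bond, and C5-O4 drops to a single bond. The products are acetaldehyde, whose carbonyl group joins C3 and O9, and a secondary alcohol, in which C5 bears the former H3 and O4 bears the former H9. In the difluoromethyl member, this C5 carries four different groups and is drawn with one configuration.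

The numbers compared are electronic energies in the gas phase; the geometries come from B3LYP-D3(BJ)/def2-SVP for both levels; the two barriers have the same kind of zero: the separated molecules; at 1.0 kcal/mol or less a gap counts as too close to call. At B3LYP-D3(BJ)/def2-SVP the barrier is 18.6 kcal/mol for the difluoromethyl member and 22.9 kcal/mol for the cyclopropyl member, a gap of 4.3 kcal/mol with the difluoromethyl member as the lower. The barriers at ωB97M-V/def2-TZVP are 27.9 kcal/mol for the difluoromethyl member and 31.7 kcal/mol for the cyclopropyl member; between the two lies a gap of 3.8 kcal/mol, the difluoromethyl member being the lower. The barriers move by +9.3 kcal/mol for the difluoromethyl member and by +8.8 kcal/mol for the cyclopropyl member between B3LYP-D3(BJ)/def2-SVP and ωB97M-V/def2-TZVP; the gap, the cyclopropyl member's barrier less the difluoromethyl member's, goes from +4.3 kcal/mol to +3.8 kcal/mol: a move of 0.5 kcal/mol. Among 251 counted pairs that 227 reactions of the class form, a barrier's move has a median size of 9.1 kcal/mol, a gap's move one of 0.4 kcal/mol, and eight of ten gaps move by no more than 0.8 kcal/mol; of the 135 pairs whose gap is called at B3LYP-D3(BJ)/def2-SVP, the order at ωB97M-V/def2-TZVP is the same in 100, the reverse in none and too close to call in 35; this pair is one of those counted. Should a further pair of this class come up, the gap at B3LYP-D3(BJ)/def2-SVP stands for the gap at ωB97M-V/def2-TZVP, give or take 0.8 kcal/mol in eight cases of ten; against a gap's 0.4 kcal/mol, a barrier's own median move is 9.1 kcal/mol: twice as much or more; how true either level is lies outside these numbers. This pair's gap moves by 0.5 kcal/mol, within the allowance of 0.8 kcal/mol; the order of the two holds, with the difluoromethyl member the lower at B3LYP-D3(BJ)/def2-SVP as at ωB97M-V/def2-TZVP.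

How often such an estimate holds was counted on some computed cases of the class; for further cases it may hold less often.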